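I start with the drawing: `C[C:8](/[CH:1]=[CH:6]/COC[CH:4]=[CH2:5])=[CH2:3]>>C[C:8]1=[CH:1][C@@H:6]2COC[C@H:4]2[CH2:5][CH2:3]1`. C8 carries a methyl group and sits between C3 and C1. C3 is a bare methylene end. C1 carries only a hydrogen. C6 carries a methylene linked through the ether oxygen to a second methylene, and that one sits on C4. C5 is the other bare methylene end. So the chain ties C6 to C4 through three atoms.

Now the bonds. Two bonds form: C6-C4 and C3-C5. C8-C3, C6-C1 and C4-C5 each drop to a single bond. C1-C8 rises to a double bond. The product has a five-membered ring holding the oxygen, fused to a six-membered carbocycle. The step drawn here, read from left to right, is an intramolecular Diels-Alder reaction.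

I have the saddle point, a trans one, and the minima on both sides, all optimised at B3LYP-D3(BJ)/def2-SVP in gas phase. The other levels are single points on those geometries. So I have three questions. How high is the barrier at the level of the geometry? What do the other two levels give? How far does each stand from that reference?

I fix the convention now: unless the sentence names something else, read every energy as electronic energy at B3LYP-D3(BJ)/def2-SVP in the gas phase and every barrier as measured from the reactant at its lowest located minimum. I begin with the level of the geometry, where the calculation gives a 22.8 kcal/mol barrier above the reactant at its lowest located minimum, in electronic energy at B3LYP-D3(BJ)/def2-SVP in the gas phase. Next comes a 28.8 kcal/mol barrier above the reactant at its lowest located minimum, in electronic energy at B3LYP/def2-SVP//B3LYP-D3(BJ)/def2-SVP in the gas phase. Then I change functional and basis set, and there I get a 24.8 kcal/mol barrier above the reactant at its lowest located minimum, in electronic energy at M06-2X/6-31G(d)//B3LYP-D3(BJ)/def2-SVP in the gas phase.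

Now the two ends of the step. I begin again with the level of the geometry and find a reaction energy of -35.0 kcal/mol between the reactant and the product, each at its lowest located minimum, in electronic energy at B3LYP-D3(BJ)/def2-SVP in the gas phase. Next comes a reaction energy of -30.6 kcal/mol between the reactant and the product, each at its lowest located minimum, in electronic energy at B3LYP/def2-SVP//B3LYP-D3(BJ)/def2-SVP in the gas phase. Then comes a reaction energy of -40.4 kcal/mol between the reactant and the product, each at its lowest located minimum, in electronic energy at M06-2X/6-31G(d)//B3LYP-D3(BJ)/def2-SVP in the gas phase.

Back to the barrier, and to the distance of each level from the reference. I keep the same order. Here, with B3LYP-D3(BJ)/def2-SVP as the reference, B3LYP/def2-SVP//B3LYP-D3(BJ)/def2-SVP gives a barrier, counted from the reactant at its lowest located minimum, that is 6.0 kcal/mol higher, in electronic energy in the gas phase. And for the remaining level, with B3LYP-D3(BJ)/def2-SVP as the reference, M06-2X/6-31G(d)//B3LYP-D3(BJ)/def2-SVP gives a barrier, counted from the reactant at its lowest located minimum, that is 2.0 kcal/mol higher, in electronic energy in the gas phase.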